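`C/[C:1](c1ccc(C#N)cc1)=[S+:8]\[O-:6].C[C:3]#[C:2]Br>>C[C@:1]1(c2ccc(C#N)cc2)[S:8][O:6][C:3](C)=[C:2]1Br`

`C/[C:1](c1c(F)c(F)c(F)c(F)c1F)=[S+:8]\[O-:6].C[C:3]#[C:2]Br>>C[C@@:1]1(c2c(F)c(F)c(F)c(F)c2F)[S:8][O:6][C:3](C)=[C:2]1Br`

The two reactions shown share their class: either one, taken from left to right as drawn, is a 1,3-dipolar cycloaddition of a sulfine (a thiocarbonyl oxide) to an alkyne.

One group is all that differs between the two drawings: C1 carries a 4-cyanophenyl group in the 4-cyanophenyl member and a pentafluorophenyl group in the pentafluorophenyl member. Left-hand side of each reaction, two molecules. One is the sulfine, with C1 double-bonded to S8, a methyl group as the second carbon substituent on C1 beside the changed group, a formal plus on S8 and a formal minus on O6. The other is the same alkyne in both members, with C2 and C3 triple-bonded, bromine on C2 and a methyl group on C3. Right-hand side, one uncharged molecule, built around a five-membered ring of C1, C2, C3, O6 and S8. Two bonds are new there: C1-C2 and O6-C3. C1-S8 drops to a single bond. C2-C3 is triple on the left-hand side and double on the right-hand side. The two formal charges are gone. Position of the changed group: directly on C1 on both sides, so it stands on an atom whose bonds change. Within that group, the cyano group sits further off, on the ring carbon opposite the one attached to C1. The pentafluorophenyl group has a fluorine on each of its five other ring carbons.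

Either member's reaction energy is a difference between the separate, relaxed molecules of the two sides: right-hand side less left-hand side; what is compared throughout is the reaction energy at B3LYP-D3(BJ)/def2-SVP in the gas phase; two reaction energies within 1.0 kcal/mol of each other are too close to call; otherwise the more negative one is named as the lower; neither kind of energy has structures of its own: structures and harmonic frequencies are those of B3LYP-D3(BJ)/def2-SVP; each free energy is that of ideal gases at 1 atm and 298.15 K; a product that is one molecule has less free motion than the two reactants had, and only the free energy counts that loss of entropy.

For the reaction energy in electronic energy the calculation returns -62.7 kcal/mol for the 4-cyanophenyl member and -62.4 kcal/mol for the pentafluorophenyl member; the two differ by 0.3 kcal/mol: too close to call.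

The 4-cyanophenyl member has a reaction energy of -46.7 kcal/mol in free energy, the pentafluorophenyl member one of -45.0 kcal/mol, so that the 4-cyanophenyl member lies 1.7 kcal/mol lower.

The difference, the pentafluorophenyl member's reaction energy less the 4-cyanophenyl member's, is itself a reaction energy: that of a formal exchange, the pentafluorophenyl member's reaction run forwards and the 4-cyanophenyl member's run backwards.

The shifts from electronic energy to free energy are +16.0 kcal/mol (the 4-cyanophenyl member) and +17.4 kcal/mol (the pentafluorophenyl member); the difference was +0.3 kcal/mol and becomes +1.7 kcal/mol: a change of 1.4 kcal/mol.

For this class the count runs over 566 pairs, which draw on 461 reactions: a pair's difference changes by a median of 0.6 kcal/mol, against 17.2 kcal/mol for a reaction energy alone, both as sizes; in eight pairs out of ten the change is 1.0 kcal/mol or less; a lower member can be named in electronic energy in 435 pairs: in free energy the same member is lower in 403, the other in none, and the call is too close in 32; the pairs counted for the class include this pair.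

If a pair is a new one of this class, take the difference in free energy to be its value in electronic energy: within 1.0 kcal/mol of that value eight times out of ten; the ranking is kept in 403 of 435 ranked pairs; for a single reaction energy the median shift is 17.2 kcal/mol: at least twice a difference's 0.6 kcal/mol; the counts compare one setting with the other and give no verdict on the harmonic treatment.

In this pair the difference changes by 1.4 kcal/mol, outside the rule's 1.0 kcal/mol; and a ranking is possible in free energy (the 4-cyanophenyl member lower) but not in electronic energy.

How often such an estimate holds was counted on some computed cases of the class; for further cases it may hold less often.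

A basis as small as def2-SVP describes oxidised sulfur poorly. B3LYP-D3(BJ)/def2-SVP puts the electronic reaction energies too low: on the same geometries ωB97M-V/def2-TZVP gives -54.8 kcal/mol for the 4-cyanophenyl member and -53.6 kcal/mol for the pentafluorophenyl member.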